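The forecaster thought first of a shift of a carbon group from one carbon to its neighbour. Let us put the reactant on the board, `[H]/N=[C:5](\C)[CH:1](C(=C)O)/[C-:6]=[O+:3]/[H]`, and next to it the product, `[H]/N=[C:5](C)/[C:6]([OH:3])=[CH:1]\C(=C)O`. C1 bears a hydrogen and three carbon groups as drawn: the vinyl group with its hydroxyl, the imine carbon C5 with its methyl group, and C6. C6 in turn is joined only to C1 and to O3, which carries a hydrogen. On the product side C5 stands on C6. We can read the changes straight off the two drawings. C5-C1 breaks. C6-C5 forms. C6-C1 rises to a double bond, and C6-O3 drops to a single bond, which leaves an ordinary hydroxyl group on C6.

Now the reasoning from the structures alone. The forecaster pictured C5 bridging C1 and C6 on its way across. It reasoned that the migrating carbon is unsaturated and tied to nitrogen, and that this should help the passage. The forecaster argued that the oxygen on C6 would feed electron density into that carbon and make it a poorer receiver for the migrating group, which should push the barrier up. The gain from the conjugated product was expected to arrive mainly past the top of the path. Weighing these, the forecaster expected a barrier of middling height. For the geometry, the forecaster assumed that the breaking bond would be stretched moderately and that the forming bond would still be long. The migrating carbon should then lie somewhat closer to its origin. The transition state was expected to be central.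

We turn to what the calculation has. On the course of the rearrangement, the path has a single stage. Three of our labelled atoms, C1, C5 and C6, make up a ring at the saddle point, and O3 stands outside that ring. We begin with the bond that forms. The optimised saddle point has C6-C5 measuring 1.81 Å at the transition state, and at the far side we find C6-C5 measuring 1.48 Å at the product end of the path. The blind forecast of 2.05 Å for C6-C5 at the transition state was 0.24 Å too long. Then the bond that breaks. We start from C5-C1 measuring 1.52 Å at the reactant end of the path, and the saddle point shows C5-C1 measuring 1.75 Å at the transition state. For this distance, the forecast of 1.85 Å for C5-C1 was 0.10 Å too long, which counts as a hit.

Lengths are one way of looking at the three-membered arrangement; the bond orders are another, and we need a convention for them: by bond order is meant the Wiberg bond order in the IAO basis, by charge the IAO charge, at B3LYP-D3(BJ)/def2-SVP. Around the ring we then read C6-C5 with a bond order of 0.52 at the transition state and C5-C1 with a bond order of 0.61. The two bonds that only change their order come in as C6-C1 with a bond order of 1.21 and C6-O3 with a bond order of 1.20. How far along the way is that? C6-C5 stands at 48% of its change in bond order, and C5-C1 stands at 38% of its change in bond order. Put as a mean, the two forming and breaking bonds have made 43% of their change in bond order on average. As to where the saddle point lies on the path, the blind forecast that the transition state would be central holds: the transition state is central.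

That leaves the energies, and before we write any on the board we fix the terms: energies are given in electronic energy at ωB97M-V/def2-TZVP//B3LYP-D3(BJ)/def2-SVP in the gas phase, unless something else is named, and a barrier is counted from the minimum at the reactant end of the path. For the whole step we get a -42.6 kcal/mol reaction energy in electronic energy between the minima at the two ends of the path at ωB97M-V/def2-TZVP//B3LYP-D3(BJ)/def2-SVP in the gas phase. The height of the saddle point we can look at with three functionals on one set of geometries: with the saddle point and the minima on both sides kept as optimised at B3LYP-D3(BJ)/def2-SVP, the barrier in electronic energy above the minimum at the reactant end of the path in the gas phase comes to 23.0 kcal/mol at B3LYP-D3(BJ)/def2-SVP, 23.9 kcal/mol at M06-2X/def2-TZVP and 25.9 kcal/mol at ωB97M-V/def2-TZVP. Against the last of these values, the blind forecast of 25.0 kcal/mol for the barrier in electronic energy above the minimum at the reactant end of the path at ωB97M-V/def2-TZVP//B3LYP-D3(BJ)/def2-SVP in the gas phase was 0.9 kcal/mol too low, which counts as a hit.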